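Which bonds have to be made and broken in `C[C:3]#[N+:9][CH-:6]/[C:8](C)=[N:7]/c1cccc(C#N)c1>>C[c:3]1[n:9][cH:6][c:8](C)[n:7]1-c1cccc(C#N)c1`? As drawn, one bond forms, C3-N7, and none breaks. C3-N7 closes a ring of five atoms: C3, N9, C6, C8 and N7. C6-C8 rises to a double bond, and C8-N7 drops to a single bond. C3-N9, drawn triple on the left, stands in the new ring on the right. The plus charge on N9 and the minus charge on C6 are gone from the right-hand structure. The methyl groups on C3 and C8 and the benzene ring with its cyano group appear on both sides.

As drawn, from left to right, this step is a ring closure of a C-imidoyl nitrile ylide to an imidazole.

What has to be known before any barrier for this step can be quoted? The level, to begin with. The saddle point and the minima on both sides were optimised at B3LYP-D3(BJ)/def2-SVP, and every other level here is a single point on those geometries. Two questions remain open: how high is the barrier, and how much does the number differ from level to level? The level is B3LYP-D3(BJ)/def2-SVP in the gas phase and the energies are given in electronic energy, unless something else is named; a barrier is counted from the reactant at its lowest located minimum.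

The calculation finds a 1.7 kcal/mol barrier in electronic energy above the reactant at its lowest located minimum at B3LYP-D3(BJ)/def2-SVP in the gas phase. What does another basis set give for the same saddle point? The step then meets a 2.0 kcal/mol barrier in electronic energy above the reactant at its lowest located minimum at B3LYP-D3(BJ)/def2-TZVP//B3LYP-D3(BJ)/def2-SVP in the gas phase. And another name altogether, with a basis set of its own? This saddle point carries a 2.0 kcal/mol barrier in electronic energy above the reactant at its lowest located minimum at M06-2X/6-31G(d)//B3LYP-D3(BJ)/def2-SVP in the gas phase. Two levels remain, and their names begin alike. One of them returns a 1.8 kcal/mol barrier in electronic energy above the reactant at its lowest located minimum at ωB97X-D/def2-TZVP//B3LYP-D3(BJ)/def2-SVP in the gas phase. The other returns a 1.1 kcal/mol barrier in electronic energy above the reactant at its lowest located minimum at ωB97M-V/def2-TZVP//B3LYP-D3(BJ)/def2-SVP in the gas phase.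

What about the far end of the path, where the ring stands closed? The starting level has a reaction energy in electronic energy between the separate, relaxed molecules of the two sides at B3LYP-D3(BJ)/def2-SVP in the gas phase that comes to -54.3 kcal/mol. The step also shows a reaction energy in electronic energy between the separate, relaxed molecules of the two sides at B3LYP-D3(BJ)/def2-TZVP//B3LYP-D3(BJ)/def2-SVP in the gas phase that comes to -51.5 kcal/mol. Next in the same order comes a reaction energy in electronic energy between the separate, relaxed molecules of the two sides at M06-2X/6-31G(d)//B3LYP-D3(BJ)/def2-SVP in the gas phase that comes to -62.2 kcal/mol. Then there is a reaction energy in electronic energy between the separate, relaxed molecules of the two sides at ωB97X-D/def2-TZVP//B3LYP-D3(BJ)/def2-SVP in the gas phase that comes to -60.1 kcal/mol. The list closes with a reaction energy in electronic energy between the separate, relaxed molecules of the two sides at ωB97M-V/def2-TZVP//B3LYP-D3(BJ)/def2-SVP in the gas phase that comes to -61.6 kcal/mol.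

A sceptic still has to ask how each barrier stands against the one from the level of the geometry. Take the other basis set. Set against B3LYP-D3(BJ)/def2-SVP, B3LYP-D3(BJ)/def2-TZVP//B3LYP-D3(BJ)/def2-SVP moves the barrier, counted from the reactant at its lowest located minimum, by 0.3 kcal/mol, which counts as about the same, both in electronic energy in the gas phase. Now the next name in the order. Set against B3LYP-D3(BJ)/def2-SVP, M06-2X/6-31G(d)//B3LYP-D3(BJ)/def2-SVP moves the barrier, counted from the reactant at its lowest located minimum, by 0.3 kcal/mol, which counts as about the same, both in electronic energy in the gas phase. Then come the pair with the similar names, in turn. Set against B3LYP-D3(BJ)/def2-SVP, ωB97X-D/def2-TZVP//B3LYP-D3(BJ)/def2-SVP moves the barrier, counted from the reactant at its lowest located minimum, by 0.1 kcal/mol, which counts as about the same, both in electronic energy in the gas phase. For the last of them, set against B3LYP-D3(BJ)/def2-SVP, ωB97M-V/def2-TZVP//B3LYP-D3(BJ)/def2-SVP moves the barrier, counted from the reactant at its lowest located minimum, by 0.5 kcal/mol, which counts as about the same, both in electronic energy in the gas phase.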